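Question: how high is the barrier for the ring closure between `[CH2:1]=[CH:4]/[CH:9]=[CH:6]/N(C)C` and `C[N:8]=[O:3]`, what does its saddle point look like, and how did a forecast made from the structures alone compare with the calculation?

The forecaster could see the two drawn molecules, the product `CN(C)[C@H:6]1[CH:9]=[CH:4][CH2:1][O:3][N:8]1C`, the list of bonds that change, and the level and medium asked for. No energy, no length and no bond order was available to it. Partner A is `[CH2:1]=[CH:4]/[CH:9]=[CH:6]/N(C)C`, which bears C1, C4, C6 and C9, and partner B is `C[N:8]=[O:3]`, which bears O3 and N8. Read from the drawings, C6 carries the dimethylamino group and C1 is the methylene end of the four-carbon chain. C6-N8 forms and C1-O3 forms. The drawn double bonds C6-C9 and C4-C1 each drop to a single bond, C9-C4 rises to a double bond, and N8-O3 drops to a single bond. The product holds a ring of six atoms.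

The forecaster reasoned that the dimethylamino group pushes electron density along the chain toward C1. It thought of the nitroso group as a strong acceptor of that density. From this pairing the forecaster expected the bond at C1 to be clearly forming at the saddle point. The bond at C6 should then be considerably longer there, with the ring still open. The forecaster argued that positive charge arising at C6 could be carried by the neighbouring amino nitrogen, and that negative charge would gather on N8. With partners paired like this, the forecaster expected the electronic part of the barrier to be small. The free energy cost should then come mainly from two molecules giving up their independent motion as they combine. A low barrier and a ring only partly made led the forecaster to expect an early transition state.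

Now the computed saddle point, which is exo and joins the reacting atoms in a ring of six. It is marked by a single imaginary frequency of 382i cm-1. The optimised structure has C6-N8 measuring 2.14 Å at the transition state. The forecast of 2.55 Å for C6-N8 came out 0.41 Å too long. The other new contact appears as C1-O3 measuring 1.92 Å. For this oxygen end, the forecast of 2.02 Å for C1-O3 came out 0.10 Å too long, which counts as a hit.

The energy comes next, and a convention is needed for it: the level is ωB97M-V/def2-TZVP//B3LYP-D3(BJ)/def2-SVP in the gas phase and the energies are given in free energy (low modes after Grimme, 1 M), unless something else is named; a barrier is counted from the separated molecules. Splitting the electronic barrier into its parts, the 27.7 kcal/mol of electronic energy to distort partner A, the 6.7 kcal/mol of electronic energy to distort partner B and the electronic interaction energy of -21.1 kcal/mol between them add up to the barrier of 13.3 kcal/mol in electronic energy above the separated molecules at B3LYP-D3(BJ)/def2-SVP in the gas phase. With thermal terms included, the geometry level itself yields a barrier in free energy (low modes after Grimme, 1 M) above the separated molecules at B3LYP-D3(BJ)/def2-SVP in the gas phase that comes to 27.3 kcal/mol. At the reference level the calculation arrives at a barrier in free energy (low modes after Grimme, 1 M) above the separated molecules at ωB97M-V/def2-TZVP//B3LYP-D3(BJ)/def2-SVP in the gas phase that comes to 36.3 kcal/mol. Set against this value, the blind forecast of 13.0 kcal/mol for the barrier in free energy (low modes after Grimme, 1 M) above the separated molecules at ωB97M-V/def2-TZVP//B3LYP-D3(BJ)/def2-SVP in the gas phase came out 23.3 kcal/mol too low.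

What remains is the place of the saddle point along the path, which is read from bond orders; by bond order is meant the Wiberg bond order in the IAO basis, by charge the IAO charge, at B3LYP-D3(BJ)/def2-SVP. In these terms, C6-N8 stands at 38% of its change in bond order at the transition state, and C1-O3 stands at 50% of its change in bond order. Over both bonds, the two forming bonds have made 44% of their change in bond order on average. On the position, the blind forecast that the transition state would be early does not hold: the saddle point is central.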